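Let us start where the forecaster started, with only the two drawn molecules on the board. The forecaster thought at once of a ring closing in one motion, with both ends of the four-carbon chain attaching to the two alkene carbons of the other molecule. Here is the reaction with its labels: `CO[C:6]([CH:8]=[CH2:1])=[CH2:7].N#C/[CH:3]=[CH:4]\C#N>>CO[C:6]1=[CH:8][CH2:1][C@@H:3](C#N)[C@@H:4](C#N)[CH2:7]1`. To fix names before we go on, partner A is `[CH2:1]=[CH:8][C:6](=[CH2:7])OC`, which bears C1, C6, C7 and C8, and partner B is `N#C/[CH:3]=[CH:4]\C#N`, which bears C3 and C4.

What can we read off the drawing? C1 and C7 are the two methylene ends of the chain, C8 and C6 sit between them, and the methoxy group stands on C6. C3 and C4 each carry a cyano group. C1-C3 forms and C7-C4 forms, and a six-membered carbocycle is drawn on the product side. C8-C6 rises to a double bond. C1-C8 drops to a single bond, C6-C7 drops to a single bond, and C3-C4 drops to a single bond.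

Now the reasoning toward the guesses. The forecaster reasoned that the methoxy group would act as a donor and push up the filled frontier orbital of its molecule. It reasoned that the two cyano groups would pull down the empty frontier orbital of the other molecule. Such a pair should be well matched, and the climb was expected to be an easy one for a bare energy with no thermal correction. On the lengths, the forecaster argued that the two alkene carbons are alike, so that any difference between the new bonds should come from the chain alone. The forecaster mistakenly thought that the end remote from the oxygen would carry the greater orbital weight, and that the end next to the methoxy-bearing carbon would be less ready to bond; in fact a donor on C6 puts the greater weight of the filled frontier orbital on C7. On that mistaken premise, C1-C3 was expected to be the shorter of the two contacts at the saddle point. Finally, the forecaster reasoned that a step making two new single bonds should release much energy, and that the saddle point should then come early, with both contacts still long.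

We turn to the optimised saddle point, where the reacting atoms form a ring of six atoms in the endo arrangement, and we take the contacts one at a time. For the contact of C1 the geometry shows a C1-C3 distance of 2.30 Å at the transition state. On this contact, the forecast of 2.15 Å for C1-C3 was 0.15 Å too short, which counts as a hit. For the contact of C7 we find a C7-C4 distance of 2.16 Å. The forecast of 2.35 Å for C7-C4 was 0.19 Å too long. Put side by side, C7-C4 at the transition state, 2.16 Å, is shorter than C1-C3, 2.30 Å. The guess that C1-C3 would be the shorter contact does not hold.

How far have the bonds come at this point? We need a convention here: bond orders are Wiberg bond orders in the IAO basis and charges are IAO charges, at B3LYP-D3(BJ)/def2-SVP. By that count, C1-C3 has made 33% of its change in bond order at the transition state, and C7-C4 has made 41% of its change in bond order. For the pair, the two forming bonds have made 37% of their change in bond order on average. As to where the saddle point lies on the path, the blind forecast that the transition state would be early holds: this is an early transition state.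

Before we write any energy on the board, the convention for all of them: the level is ωB97M-V/def2-TZVP//B3LYP-D3(BJ)/def2-SVP in the gas phase and the energies are given in electronic energy, unless something else is named; a barrier is counted from the separated molecules. We can look at the orbitals of the separate partners, where the calculation has a gap of 2.9 eV from the HOMO of partner A to the LUMO of partner B at B3LYP-D3(BJ)/def2-SVP. In the other direction, the gap from the HOMO of partner B to the LUMO of partner A at B3LYP-D3(BJ)/def2-SVP, 7.7 eV, is larger than the gap from the HOMO of partner A to the LUMO of partner B at B3LYP-D3(BJ)/def2-SVP, 2.9 eV. Next we ask what bringing the two partners into shape costs, and what they get back from each other. In that bookkeeping, the 20.4 kcal/mol of electronic energy to distort partner A, the 12.5 kcal/mol of electronic energy to distort partner B and the electronic interaction energy of -22.5 kcal/mol between them add up to the barrier of 10.4 kcal/mol in electronic energy above the separated molecules at B3LYP-D3(BJ)/def2-SVP in the gas phase. For the overall change we have a reaction energy in electronic energy between the separate, relaxed molecules of the two sides at ωB97M-V/def2-TZVP//B3LYP-D3(BJ)/def2-SVP in the gas phase that comes to -49.7 kcal/mol. What remains is the height of the climb itself, and here the calculation gives a 17.1 kcal/mol barrier in electronic energy above the separated molecules at ωB97M-V/def2-TZVP//B3LYP-D3(BJ)/def2-SVP in the gas phase. Set against that number, the blind forecast of 12.0 kcal/mol for the barrier in electronic energy above the separated molecules at ωB97M-V/def2-TZVP//B3LYP-D3(BJ)/def2-SVP in the gas phase was 5.1 kcal/mol too low.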